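In the diene `CC(=O)O/[CH:4]=[CH:6]/[CH:1]=[CH2:8]`, an acetoxy-substituted butadiene, the acetoxy group sits on C4 through its single-bonded oxygen, at one end of the four-carbon chain C4, C6, C1, C8, and C8 is a methylene end. In nitroethene, `O=[N+]([O-])[CH:5]=[CH2:3]`, the nitro group sits on C5 through its nitrogen, and C3 is a methylene end. The product side holds one molecule, `CC(=O)O[C@@H:4]1[CH:6]=[CH:1][CH2:8][CH2:3][C@H:5]1[N+](=O)[O-]`. The step drawn here, read from left to right, is a Diels-Alder reaction. Two bonds are new on the product side. C8-C3 forms between the two methylene ends, and C4-C5 forms between the carbon bearing the acetoxy group and the carbon bearing the nitro group. No link between two atoms is gone. C8-C1 drops to a single bond, C6-C4 drops to a single bond, and C3-C5 drops to a single bond, while C1-C6 rises to a double bond. The product is a cyclohexene, a six-membered carbon ring running C4, C6, C1, C8, C3, C5. On the product side C4 and C5 are stereocentres, each drawn with a defined configuration. Only the level of the energy changes: the geometries are those of B3LYP-D3(BJ)/def2-SVP; reaction energies are differences between the separate, relaxed molecules of the two sides; all energies are electronic energies in the gas phase. This step's reaction energy is -46.9 kcal/mol at M06-2X/def2-TZVP and -49.5 kcal/mol at ωB97M-V/def2-TZVP; that is a shift of -2.6 kcal/mol. For this class (4,069 counted steps), the same change of level shifts the reaction energy by -2.7 kcal/mol in the median, by -4.1 kcal/mol to -1.8 kcal/mol in eight of ten; among those counted, this step lies inside that span. For a further step of this class, its reaction energy at M06-2X/def2-TZVP less 2.7 kcal/mol stands for the one at ωB97M-V/def2-TZVP, with a margin of 1.4 kcal/mol, that span's farthest reach from its median; it is the shift's spread that the margin measures: how near either level comes to the true value is another matter. On this step: -46.9 kcal/mol less 2.7 kcal/mol gives -49.6 kcal/mol; the value computed at ωB97M-V/def2-TZVP is -49.5 kcal/mol, a gap of 0.1 kcal/mol, inside the margin.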